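`CC(C)[C:4]#[N+:5][O-:3].CS[C:9](C)=[CH2:6]>>CS[C@@:9]1(C)[C:4](C(C)C)=[N:5][O:3][CH2:6]1`

`CC(C)[C:4]#[N+:5][O-:3].C[C:9](F)=[CH2:6]>>CC(C)[C:4]1=[N:5][O:3][CH2:6][C@:9]1(C)F`

One class holds both reactions shown: taken from left to right as drawn, either one is a 1,3-dipolar cycloaddition of a nitrile oxide to an alkene.

Same in both reactions: the left-hand side holds one nitrile oxide, with an isopropyl group on C4, a triple bond C4-N5, and O3 on N5. N5 carries the positive formal charge and O3 the negative one. Its partner in both is an alkene with a terminal methylene carbon C6 double-bonded to C9, and C9 also bears a methyl group. The right-hand side of each reaction is a single molecule, a five-membered ring of C4, N5, O3, C6 and C9, with no formal charges. Two new bonds stand there that the left-hand side lacks: C4-C9 forms and O3-C6 forms. C9-C6 drops to a single bond. C4-N5 is drawn as a double bond on the right-hand side. Every pair of atoms bonded on the left-hand side is still bonded on the right-hand side, so no bond is gone outright.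

The one changed group is on C9. The methylthio member has sulfur bonded directly to C9, and that sulfur carries a methyl group; the fluoro member has fluorine bonded directly to C9. On the left-hand side this group is on an alkene carbon, on the right-hand side on the ring carbon between C4 and C6, so on both sides it stands on an atom whose bonds change.

Both reaction energies are defined alike: the difference between the separate, relaxed molecules of the two sides, with the left-hand side subtracted; lower means more negative or less positive, and a lower member is named only where the two differ by more than 1.0 kcal/mol; the four reaction energies are electronic energies, computed for the gas phase; the four numbers rest on the structures optimised at B3LYP-D3(BJ)/def2-SVP.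

At B3LYP-D3(BJ)/def2-SVP, -41.5 kcal/mol is computed as the reaction energy of the methylthio member, -39.3 kcal/mol as that of the fluoro member, so that the methylthio member lies 2.2 kcal/mol lower.

At ωB97M-V/def2-TZVP the methylthio member shows a reaction energy of -46.5 kcal/mol, the fluoro member one of -45.4 kcal/mol, so that the methylthio member lies 1.1 kcal/mol lower.

The difference, the fluoro member's reaction energy less the methylthio member's, is what a formal exchange would cost or give: the fluoro member's reaction forwards together with the methylthio member's backwards.

Between B3LYP-D3(BJ)/def2-SVP and ωB97M-V/def2-TZVP the shifts in reaction energy are -5.0 kcal/mol for the methylthio member, -6.1 kcal/mol for the fluoro member; that takes the difference from +2.2 kcal/mol to +1.1 kcal/mol: a change of 1.1 kcal/mol.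

For 865 pairs from 961 reactions of the class, 0.5 kcal/mol is the median size of a difference's change, 7.1 kcal/mol that of a reaction energy's shift; in eight pairs out of ten the change is 1.1 kcal/mol or less; of 624 pairs with a lower member at B3LYP-D3(BJ)/def2-SVP, that member is still the lower at ωB97M-V/def2-TZVP in 542, the other one in none, and the call is too close in 82; this pair was itself counted.

Looking ahead to the next pair of this class, the difference at B3LYP-D3(BJ)/def2-SVP is kept as the estimate at ωB97M-V/def2-TZVP, with 1.1 kcal/mol either way covering eight cases out of ten; the ranking is kept in 542 of 624 ranked pairs; for a single reaction energy the median shift is 7.1 kcal/mol, two times the difference's 0.5 kcal/mol or more; the 1.1 kcal/mol reflects how the differences scatter, not how accurate either level is.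

In this pair the difference changes by 1.1 kcal/mol, within the rule's 1.1 kcal/mol; at B3LYP-D3(BJ)/def2-SVP as at ωB97M-V/def2-TZVP, the lower reaction energy belongs to the methylthio member.

How often such an estimate holds was counted on some computed cases of the class; for further cases it may hold less often.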